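The first thing the forecaster thought on seeing `c1c(cc(cc1C)C(=O)c1c([c:1]([O-:8])nc(c1CC)C)N)C.c1(ccc(F)cc1)[CH2:6][Br:9]>>c1(CC)c(C(=O)c2cc(C)cc(c2)C)c([c:1](nc1C)[O:8][CH2:6]c1ccc(cc1)F)N.[Br-:9]` was that the anionic oxygen O8 would attack the methylene carbon C6 from the back while bromide left.

In kind, the step is an SN2 attack on an alkyl halide by an aryloxide.

What must change in the drawn structures? In the substrate, O8 bears the formal negative charge and stands on C1, a ring carbon next to the ring nitrogen. The neighbouring ring carbon carries the amino group. In the fluorobenzyl bromide, C6 is a methylene carbon between the ring and Br9. The bond O8-C6 forms and C6-Br9 breaks. In the products O8 is neutral and Br9 stands alone as bromide.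

How high should the barrier be? The forecaster reasoned that the benzylic position would ease the transition state and that bromide would be a good leaving group. It thought the oxyanion not especially nucleophilic because its charge would be spread into the ring nitrogen and, it wrongly supposed, toward the ketone, which is meta to O8 and so cannot take up the charge by resonance. The amino group was thought to offset this only partly. A strong attraction between the two partners should also add to the barrier.

What should the two changing bonds look like at the saddle point? The forecaster expected the carbon-bromine bond to stretch moderately. It judged a long O8-C6 distance typical of a delocalised oxygen nucleophile at a benzylic centre.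

Now the calculation. Behind the structures and energies stands the neural network potential OrbMol v2. The zero is the two partners' complex, in gas-phase free energy (1 atm, 298 K, low modes treated after Grimme), unless said otherwise.

How high is the climb? The computation shows a 13.2 kcal/mol barrier. The blind guess of 10.0 kcal/mol for the barrier turned out 3.2 kcal/mol too low. The path was followed from one starting conformer.

Where does the charge stand at the transition state? GFN2-xTB gave charges and Wiberg bond orders. The substrate has given up charge at the saddle point, and the fluorobenzyl bromide has taken up charge at the transition state. On the substrate side, the saddle point has a C1-O8 bond order of 1.32 at the transition state.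

What of the breaking bond? The reactant has C6-Br9 at 1.98 Å at the path's start. The saddle point shows a C6-Br9 bond order of 0.48 in the transition state and a C6-Br9 distance of 2.46 Å at the saddle. The guess of 2.33 Å for C6-Br9 proved 0.13 Å too short.

And the new bond? The product has O8-C6 measuring 1.45 Å at the product end. The computed saddle point shows an O8-C6 bond order of 0.29 at the saddle and an O8-C6 distance of 2.08 Å at the transition state. The guess of 2.05 Å for O8-C6 ended up 0.03 Å too short. The potential aims to copy ωB97M-V with def2-TZVPD.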